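`Fc1cc(F)cc([CH2:4][OH:7])c1.C[N:6]=[CH2:1]>>Fc1cc(F)cc([CH:4]=[O:7])c1.C[NH:6][CH3:1]`

`C1COC([CH2:4][OH:7])O1.C[N:6]=[CH2:1]>>C1COC([CH:4]=[O:7])O1.C[NH:6][CH3:1]`

Read from left to right, both reactions drawn here are of one class: each is an uncatalysed transfer of two hydrogens from an alcohol to an imine.

The single change between the two structures is the group on C4. In the 3,5-difluorophenyl member that group is a benzene ring with two fluorine atoms, both meta to C4. In the 1,3-dioxolan-2-yl member it is a saturated five-membered ring of three carbons and two oxygens, attached through the carbon that stands between the two oxygens. Either way the alcohol is primary: C4 carries H4, a second hydrogen and the oxygen O7, and O7 carries H7. The partner in both members is an imine, whose methylene carbon C1 is double-bonded to N6, and N6 bears a methyl group. Bonds H4-C4 and O7-H7 break; H4-C1 and H7-N6 form. C4-O7 rises to a double bond and C1-N6 drops to a single bond. The changed group is bonded directly to C4, a reacting atom, and nothing on the imine differs between the members. The products are an aldehyde, with C4 as its carbonyl carbon and the changed group still in place, and dimethylamine, whose nitrogen N6 holds the former H7 and whose new methyl group is C1 with the former H4.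

Gaps of 1.0 kcal/mol or less are left uncalled; both kinds of energy rest on the geometries computed at B3LYP-D3(BJ)/def2-SVP, and the harmonic frequencies are computed there too; the level B3LYP-D3(BJ)/def2-SVP and the gas phase apply to every barrier here; either member's barrier starts from the separated molecules; for the free energies every molecule counts as an ideal gas at 1 atm and 298.15 K; from two separated molecules a barrier in free energy also counts the free motion that is lost when the two move as one at the saddle point, which the electronic energy leaves out. The 3,5-difluorophenyl member comes to a barrier of 15.4 kcal/mol in electronic energy, the 1,3-dioxolan-2-yl member to one of 17.8 kcal/mol: the 3,5-difluorophenyl member has the lower barrier, by 2.4 kcal/mol. In free energy one finds a barrier of 25.1 kcal/mol for the 3,5-difluorophenyl member and of 28.2 kcal/mol for the 1,3-dioxolan-2-yl member: the 3,5-difluorophenyl member has the lower barrier, by 3.1 kcal/mol. The barriers move by +9.7 kcal/mol for the 3,5-difluorophenyl member and by +10.4 kcal/mol for the 1,3-dioxolan-2-yl member between electronic energy and free energy; the gap, the 1,3-dioxolan-2-yl member's barrier less the 3,5-difluorophenyl member's, goes from +2.4 kcal/mol to +3.1 kcal/mol: a move of 0.7 kcal/mol. Across 166 counted pairs of 154 reactions in this class, the same change of the kind of energy moves a barrier by 10.4 kcal/mol in the median and a pair's gap by 0.5 kcal/mol, sizes without sign; eight of ten gaps move by 0.9 kcal/mol or less; of the 95 pairs whose gap is called in electronic energy, the order in free energy is the same in 77, the reverse in none and too close to call in 18; the count takes in this pair too. If a further pair of this class is in question, the gap in electronic energy stands for the gap in free energy, give or take 0.9 kcal/mol in eight cases of ten; a single barrier is another matter: its median move, 10.4 kcal/mol, is at least twice the gap's, 0.5 kcal/mol; these numbers leave aside how near the harmonic treatment comes to the truth. With 0.7 kcal/mol, the move of this pair's gap lies within the allowance of 0.9 kcal/mol; the 3,5-difluorophenyl member has the lower barrier in electronic energy and in free energy alike: the order holds.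

How often such an estimate holds was counted on some computed cases of the class; for further cases it may hold less often.

On the same geometries the more reliable ωB97M-V/def2-TZVP gives electronic barriers of 26.2 kcal/mol for the 3,5-difluorophenyl member and 29.3 kcal/mol for the 1,3-dioxolan-2-yl member.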